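On the reacting atoms of `CC[N-:7]/[N+:8](C)=[N:9]/C.FC(F)[C:3]#[CH:5]>>CC[N:7]1[N:8](C)[N:9](C)[CH:5]=[C:3]1C(F)F` the groups can be read straight off the drawing. N7 carries an ethyl group, N8 a methyl group and N9 a methyl group, so each of the three nitrogens of the chain bears one alkyl substituent. In the alkyne, C3 carries a difluoromethyl group and C5 a single hydrogen, so C5 is the terminal carbon. The step drawn here, read from left to right, is a 1,3-dipolar cycloaddition of an azimine to an alkyne. The azimine is drawn with separated charges: N7 bears a formal negative charge and is singly bonded to N8, N8 bears a formal positive charge and is doubly bonded to N9, and N9 bears no formal charge. The chain has two distinct ends, one with the ethyl group and one with a methyl group. The alkyne also has two distinct ends, one substituted and one terminal. Two pairings are open, and the drawing shows one of them. Two bonds form: N9-C5 joins the methyl-bearing end of the chain to the terminal carbon, and N7-C3 joins the ethyl-bearing end to the carbon with the difluoromethyl group. N9-N8 drops to a single bond. C5-C3, a triple bond in the alkyne, is a double bond as drawn on the right. At the saddle point the reacting atoms form a ring of five atoms. New in the product is a five-membered ring of three nitrogens and two carbons, and it bears no formal charges. Each nitrogen now has three single bonds, and the ring's one double bond joins its two carbons. Geometries from B3LYP-D3(BJ)/def2-SVP; on them electronic energies in the gas phase, barriers from the separated molecules. From M06-2X/def2-TZVP to ωB97M-V/def2-TZVP this step's barrier goes from 14.0 kcal/mol to 13.7 kcal/mol: by -0.3 kcal/mol. That move has a median of -0.9 kcal/mol in its class (255 steps computed alike) and runs from -1.7 kcal/mol to -0.2 kcal/mol in eight of ten: this step lies inside that span. In eight of ten or more of these steps the class's median, added to the barrier at M06-2X/def2-TZVP, gave the barrier at ωB97M-V/def2-TZVP to within 0.8 kcal/mol: on a next step of the class computed alike allow for that much. Held against this step: the sum, 13.1 kcal/mol, lies 0.6 kcal/mol from the barrier at ωB97M-V/def2-TZVP, 13.7 kcal/mol: inside the allowance.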